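From `C[Si](C)(C)[C:7]#[CH:9].C[S:4][OH:8]>>C[Si](C)(C)[C:7](=[CH2:9])[S@:4](C)=[O:8]` the bonds to make are C9-H8 and C7-S4, and the bond to break is O8-H8. As drawn, from left to right, this step is a syn addition of a sulfenic acid to an alkyne over five centres, giving the vinyl sulfoxide. The alkyne `[CH:9]#[C:7][Si](C)(C)C` is a terminal one: C9 carries one hydrogen, and C7 carries the trimethylsilyl group, its silicon holding three methyl groups. In the sulfenic acid `C[S:4][OH:8]`, S4 carries a methyl group and O8, and O8 carries H8. H8 passes from O8 to C9, and S4 attaches to C7. The C9-C7 triple bond drops to a double bond, and the S4-O8 single bond rises to a double bond. In the product `[CH2:9]=[C:7]([S@:4](C)=[O:8])[Si](C)(C)C`, C9 is a methylene end, C7 bears silicon and S4, and S4 bears its methyl group and O8 as the sulfoxide oxygen, with the sulfur drawn as a stereocentre. The geometries come from B3LYP-D3(BJ)/def2-SVP; the barriers, electronic energies in the gas phase, count from the separated molecules. Between M06-2X/def2-TZVP and ωB97M-V/def2-TZVP this step's barrier moves by -0.5 kcal/mol: from 15.1 kcal/mol to 14.6 kcal/mol. The 338 steps of its class computed alike show -0.6 kcal/mol in the median for that change, eight of ten between -1.1 kcal/mol and -0.3 kcal/mol: this step lies inside that span. To estimate the barrier at ωB97M-V/def2-TZVP of a next step computed alike, take its barrier at M06-2X/def2-TZVP, add the median of the class and keep 0.5 kcal/mol as allowance; eight of ten or more of the counted steps lay inside. Taken as it is, this step's barrier at M06-2X/def2-TZVP misses the one at ωB97M-V/def2-TZVP by 0.5 kcal/mol; with the median added it reads 14.5 kcal/mol and misses by 0.1 kcal/mol: within the allowance. This step is one of the 338 steps counted.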